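The forecaster could see the drawn structures of the reactants and the product, the list of bonds that change, the level of theory, the medium and what was being asked. It could see no number of the calculation: no energy, no length, no bond order.

What do the structures themselves say? Partner A is `O=[C:7]=[CH:3]Br`, which bears C3 and C7, and partner B is `[O:1]=[CH:2]CF`, which bears O1 and C2. Bromine sits on C3, and a fluoromethyl group sits on C2. Two bonds form, C3-C2 and C7-O1. In the same step C3-C7 drops to a single bond and C2-O1 drops to a single bond. The product is drawn with a four-membered ring that holds one oxygen.

What shape of transition state would someone reason toward from this alone? The forecaster reasoned that this was a thermal cycloaddition of a ketene and an aldehyde. It reasoned that C7 would be the electrophilic site of the cumulated system. The forecaster pictured a concerted closure that would be strongly uneven. C3 should join C2 only once O1 was already well attached to C7. The forecaster expected C7-O1 to be far advanced at the transition state, and C3-C2 should still be long at that point. The forecaster concluded that an advanced bond and a lagging bond would average to a central transition state.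

How high should the barrier be? The bromine on C3 should make C7 more electrophilic and should also slow the contact between C3 and C2. The fluoromethyl group on C2 was thought to make O1 a poorer nucleophile. The forecaster judged that these effects would roughly cancel at C7-O1. It expected a barrier in the range of uncatalysed ketene-carbonyl cycloadditions, and it thought these not facile. The forecaster assumed that the functional would push the barrier up.

What does the calculation find at the saddle point? The path has a single stage, and the saddle point has a single imaginary frequency of 410i cm-1. The carbon-carbon contact comes out as a C3-C2 distance of 2.33 Å at the transition state. The forecast of 2.35 Å for C3-C2 is 0.02 Å longer than the calculated value and counts as a hit. For the carbon-oxygen contact the optimised structure has a C7-O1 distance of 1.78 Å. The forecast of 1.85 Å for C7-O1 is 0.07 Å longer than the calculated value and counts as a hit. The finished ring has a C3-C2 distance of 1.54 Å at the product end of the path and a C7-O1 distance of 1.37 Å.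

A word on terms comes before the next question: bond orders are Wiberg bond orders in the IAO basis and charges are IAO charges, at B3LYP-D3(BJ)/def2-SVP. How far have the bonds got at the saddle point? The new contacts show C3-C2 with a bond order of 0.29 at the transition state and C7-O1 with a bond order of 0.44. Beside them stand C3-C7 with a bond order of 1.36 and C2-O1 with a bond order of 1.45. In the motion across the saddle point, of the stretching of the two forming bonds in the imaginary mode, C7-O1 makes up 74%. C3-C2 stands at 29% of its change in bond order at the transition state, and C7-O1 stands at 40% of its change in bond order. On average the two forming bonds stand at 35% of their change in bond order. The blind forecast that the transition state would be central does not hold: the transition state is early.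

What passes between the two molecules? The gap from the HOMO of partner A to the LUMO of partner B at B3LYP-D3(BJ)/def2-SVP, 5.2 eV, and the gap from the HOMO of partner B to the LUMO of partner A at B3LYP-D3(BJ)/def2-SVP, 5.2 eV, are about the same. Partner A has taken up 0.04 e of charge at the transition state.

That leaves the energy of the step. What follows is electronic energy at ωB97X-D/def2-TZVP on geometries from B3LYP-D3(BJ)/def2-SVP in the gas phase wherever nothing else is named, with each barrier counted from the separated molecules. The ring closure as a whole comes with a -37.1 kcal/mol reaction energy in electronic energy between the separate, relaxed molecules of the two sides at ωB97X-D/def2-TZVP//B3LYP-D3(BJ)/def2-SVP in the gas phase. What does it cost to reach the saddle point, and which molecule pays? The electronic distortion energy of partner A at B3LYP-D3(BJ)/def2-SVP in the gas phase, 18.8 kcal/mol, is larger than that of partner B, 5.3 kcal/mol. The 18.8 kcal/mol of electronic energy to distort partner A, the 5.3 kcal/mol of electronic energy to distort partner B and the electronic interaction energy of -9.0 kcal/mol between them add up to the barrier of 15.1 kcal/mol in electronic energy above the separated molecules at B3LYP-D3(BJ)/def2-SVP in the gas phase. For the step itself the calculation arrives at a 21.1 kcal/mol barrier in electronic energy above the separated molecules at ωB97X-D/def2-TZVP//B3LYP-D3(BJ)/def2-SVP in the gas phase. The blind forecast of 32.0 kcal/mol for the barrier in electronic energy above the separated molecules at ωB97X-D/def2-TZVP//B3LYP-D3(BJ)/def2-SVP in the gas phase lies 10.9 kcal/mol over the calculated value.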